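Look at the two ends of the chain in `F[CH2:10]/[CH:3]=[CH:9]\[CH:1]=[CH:5]/[CH:6]=[CH2:8]>>F/[CH:10]=[CH:3]/[CH:9]=[CH:1]\[CH:5]=[CH:6]/[CH3:8]`: a fluoromethyl group stands at one end and a methylene end at the other. The step drawn here, read from left to right, is a [1,7]-sigmatropic hydrogen shift.

What is the reactant? It is an open chain of seven carbon atoms with three double bonds, between C3 and C9, between C1 and C5, and between C6 and C8, and with single bonds linking them. C10 is the saturated carbon: it carries the fluorine, H10 and a second hydrogen, and it is joined to C3. At the other end, C8 carries two hydrogens and is double-bonded to C6. The fluorine is the one substituent on the chain. You can also read the two inner double bonds off the drawing: both are cis, with C10 and C1 on the same side of the double bond between C3 and C9, and C9 and C6 on the same side of the double bond between C1 and C5.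

Which bonds change? H10-C10 breaks and H10-C8 forms, and the hydrogen passes from one end of the chain to the other. Every bond of the carbon chain changes its order as well. C3-C9, C1-C5 and C6-C8 each drop to a single bond, while C10-C3, C9-C1 and C5-C6 each rise to a double bond. The carbon skeleton stays open, and no ring forms.

And what is new in the product? C10 now bears the fluorine and one hydrogen, and that fluorine is drawn trans to C9 across C10-C3. C8 is now a methyl group that holds the former H10. C9-C1 and C5-C6 are both drawn cis.

Barriers from the reactant at its lowest located minimum, in electronic energy, in the gas phase, on geometries optimised at B3LYP-D3(BJ)/def2-SVP. This step's barrier reads 23.0 kcal/mol at B3LYP/def2-SVP and 20.3 kcal/mol at B3LYP-D3(BJ)/def2-SVP, a move by -2.7 kcal/mol. Eight of ten of the 151 steps of its class computed alike show a move between -5.0 kcal/mol and -0.9 kcal/mol, with a median of -2.3 kcal/mol: this step lies inside that span. The barrier at B3LYP/def2-SVP with the class's median added came within 2.7 kcal/mol of the barrier at B3LYP-D3(BJ)/def2-SVP in eight of ten or more of these steps: allow for as much on a next step of the class. For this step the sum is 20.7 kcal/mol and the barrier at B3LYP-D3(BJ)/def2-SVP 20.3 kcal/mol: 0.4 kcal/mol apart, within the allowance.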